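Around the reacting atoms of `CC[C:8](=[O:3])[N:1](C)[SiH:4](C)C>>CC/[C:8]([O:3][SiH:4](C)C)=[N:1]\C`, the groups can be read straight from the drawing. In the reactant, `CC[C:8](=[O:3])[N:1](C)[SiH:4](C)C`, the carbonyl carbon C8 carries an ethyl group and is bonded to two further atoms: the oxygen O3 by a double bond and the nitrogen N1 by a single bond. N1 has three neighbours: C8, a methyl group and the silicon Si4. It bears no hydrogen. Si4 has four neighbours: N1, one hydrogen and two methyl groups. O3 has C8 as its one neighbour. No atom is drawn with a formal charge.

The product, `CC/[C:8](=[N:1]\C)[O:3][SiH:4](C)C`, contains the same atoms in another arrangement, so the step is an isomerisation. Si4 is now bonded to O3, and it still carries its hydrogen and its two methyl groups. N1 keeps its methyl group, C8 keeps its ethyl group, and again no formal charge is drawn.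

N1 and O3 are both attached to C8, so the dimethylsilyl group leaves one neighbour of C8 and ends on the other. C8 has the same three neighbours in both drawings: the ethyl carbon, N1 and O3. What differs at C8 is which of its two bonds to N1 and O3 is drawn double. The drawings therefore call for one bond to silicon to form, one bond to silicon to break, and two bonds at C8 to change their order. No bond within the ethyl group or the methyl groups changes, and the silicon-hydrogen bond stays as drawn. How high is the barrier to this transfer of silicon?

Each number in a solvent rests on single points at the gas-phase geometries, in electronic energy at B3LYP-D3(BJ)/def2-SVP, and is set against the gas phase; the barrier is counted from the minimum at the reactant end of the path; up to 0.5 kcal/mol counts as about the same. For the transfer of Si4 from N1 to O3, the calculation finds a barrier of 16.1 kcal/mol in the gas phase. The conductor-like model raises the barrier by 0.5 kcal/mol in acetonitrile and raises it by 0.2 kcal/mol in toluene: both count as about the same as in the gas phase. SMD leaves the barrier unchanged to the tenth of a kcal/mol in acetonitrile and leaves it unchanged to the tenth of a kcal/mol in toluene: both count as about the same as in the gas phase. Which of the two continuum models is used, the conductor-like one or SMD, moves the barrier by no more than 0.5 kcal/mol for either solvent. Charges are IAO charges. The labelled atoms are the amide nitrogen N1, the carbonyl oxygen O3, the silicon Si4 and the carbonyl carbon C8 of the reactant as drawn: Si4-O3 forms, Si4-N1 breaks, N1-C8 rises to a double bond and C8-O3 drops to a single bond. Signs aside, the labelled atoms bear about as much charge at the transition state as at the reactant end of the path. Take 100 steps computed alike whose labelled atoms bear about as much charge, signs aside, at the transition state: acetonitrile in the conductor-like model lowers the barrier in 48 of them, leaves it about the same in 35 and raises it in 17; this step is among the 35 with about the same barrier; in SMD acetonitrile leaves this step's barrier about the same.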